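In `c1cc(Cl)ccc1CN1C(c2ccccn2)=C([C:8]([O:2][CH2:7][CH:9]=[CH2:6])=[CH:4][C@H]1c1ccccn1)C(OC)=O>>[CH2:7]=[CH:9][CH2:6][C@@H:4]1[C@@H](c2ncccc2)N(Cc2ccc(cc2)Cl)C(=C([C:8]1=[O:2])C(=O)OC)c1ncccc1` the forecaster pictured an allyl group shifting from O2 to C4. What happens here is a Claisen rearrangement of an allyl enol ether. The reactant is built on a six-membered ring with one nitrogen, and that nitrogen bears a chlorobenzyl group. Two pyridyl groups stand on the ring. An ester group stands on the ring carbon next to C8. Between the drawn structures, C6-C4 forms and C7-O2 breaks. O2-C8 becomes a double bond and C8-C4 becomes single. C9-C7 becomes a double bond and C6-C9 becomes single. In the product C8 is a ketone carbon.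

The forecaster reasoned that the barrier should lie somewhat below that of the parent allyl vinyl ether. It reasoned that the new ketone should be conjugated through the ring alkene with the ring nitrogen and the ester group. That conjugation should make the step clearly exothermic and should loosen the allyl-oxygen bond. The forecaster argued that the substituted vinyl unit on C8 should make the enol oxygen a better leaving partner. Two costs were expected on the other side. The approach of the allyl terminus to C4 should cost something next to the pyridyl-bearing stereocentre, and part of the reactant's conjugation should be lost. The forecaster expected C7-O2 to be stretched at the saddle point, helped by an enolate-like fragment. It thought that C6-C4 should stay long there, because the exothermic step should have an early transition state and the ring carbon C4 should resist close approach.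

Behind both geometries and energies stands OrbMol v2, a neural network potential. The zero is the path's first minimum, in gas-phase electronic energy, if nothing else is said. The computation returns a -25.0 kcal/mol reaction energy between the path's two minima. For the height of the saddle point it gives a barrier of 27.4 kcal/mol, and the blind guess of 26.0 kcal/mol for the barrier lies 1.4 kcal/mol under the calculated value. The barrier belongs to a single starting conformer.

Wiberg bond orders were computed with GFN2-xTB. Inside the allyl unit, the saddle point shows a bond order of 1.34 for C9-C7 at the saddle point and a bond order of 1.54 for C6-C9. Around C8 it has a bond order of 1.32 for O2-C8 and a bond order of 1.40 for C8-C4.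

For the breaking bond, the reactant has C7-O2 measuring 1.43 Å at the reactant end of the path. The saddle point has a bond order of 0.51 for C7-O2 in the transition state. Beside it stands C7-O2 at 1.83 Å at the saddle; the guess of 1.95 Å for C7-O2 is 0.12 Å longer than the calculated value.

The new bond appears with C6-C4 of length 1.54 Å at the path's product end. The saddle point has a bond order of 0.36 for C6-C4 at the saddle point. Beside it stands C6-C4 at 2.17 Å at the transition state; the forecast of 2.30 Å for C6-C4 is 0.13 Å longer than the calculated value. The potential aims to copy ωB97M-V with def2-TZVPD. A fit to DFT on like steps lowered the energy of the saddle point by three tenths of a kcal/mol.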